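I start where the forecaster started. It had the structures and the list of bonds that change. It had no number from the calculation. Here is the step as drawn: `C/[C:9]([C:4](=[O:6])[N:8](C)C)=[CH:2]\N>>C[C:9](=[C:4]=[O:6])[C@@H:2](N)[N:8](C)C`.

I read the left side. N8 carries two methyl groups and sits on the carbonyl carbon C4. C4 holds O6 and is joined to C9. C9 carries a methyl group and a double bond to C2. C2 bears a primary amino group and one hydrogen.

Now the right side. N8 sits on C2, and C2 now bears two nitrogens. C9, C4 and O6 form a cumulated chain, a ketene. So the dimethylamino group has moved from C4 to C2. I commit to the bookkeeping. N8-C4 breaks. N8-C2 forms. C9-C2 drops to a single bond. C4-C9 rises to a double bond.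

Now the forecaster's reasoning. The forecaster pictured N8 bridging C4 and C2 in a tight ring. The forecaster reasoned that the reactant would enjoy stabilization in its amide. It thought that the primary amine on C2 would add to this by pushing through the double bond into the carbonyl. The forecaster judged that the product would give all of that away. It expected the ketene to be a high-energy cumulene, and it expected the two nitrogens on C2 to repay little. The forecaster concluded that the step would be strongly unfavorable. A step like that through a tight ring should have a barrier above those of typical pericyclic shifts. The transition state should resemble the product. The new bond to C2 should be well formed by then, and the old bond to C4 should be stretched. The forecaster concluded that the transition state would be late.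

Now I turn to the calculation and take one thing at a time. The convention comes first: what follows is electronic energy at ωB97M-V/def2-TZVP on geometries from B3LYP-D3(BJ)/def2-SVP in the gas phase wherever nothing else is named, with each barrier counted from the minimum at the reactant end of the path.

What does the whole step cost? The calculation gives a 25.7 kcal/mol reaction energy in electronic energy between the minima at the two ends of the path at ωB97M-V/def2-TZVP//B3LYP-D3(BJ)/def2-SVP in the gas phase. How high is the climb? I find a barrier of 39.9 kcal/mol in electronic energy above the minimum at the reactant end of the path at ωB97M-V/def2-TZVP//B3LYP-D3(BJ)/def2-SVP in the gas phase. The blind forecast of 52.0 kcal/mol for the barrier in electronic energy above the minimum at the reactant end of the path at ωB97M-V/def2-TZVP//B3LYP-D3(BJ)/def2-SVP in the gas phase was 12.1 kcal/mol too high.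

Now the geometry, bond by bond. The new bond needs a yardstick. That yardstick is N8-C2 at 1.48 Å at the product end of the path. Then I go to the top of the climb. The optimised structure has N8-C2 at 2.00 Å at the transition state. The forecast of 1.80 Å for N8-C2 was 0.20 Å too short.

The old bond gets the same treatment. Its yardstick is N8-C4 at 1.39 Å at the reactant end of the path. Back to the top of the climb once more. The structure there has N8-C4 at 1.54 Å at the transition state. The forecast of 2.05 Å for N8-C4 was 0.51 Å too long.

I need a second measure now, and I fix its meaning at once: the charges are IAO charges and the bond orders are of Wiberg's kind, in the IAO basis, at B3LYP-D3(BJ)/def2-SVP. For the two bonds that carry the shift I find an N8-C2 bond order of 0.42 at the transition state and an N8-C4 bond order of 0.80. Three other bonds show a C9-C2 bond order of 1.12, a C4-C9 bond order of 1.38 and a C4-O6 bond order of 1.64.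

Now the charges, atom by atom. C2 carries a charge of -0.01 e on C2 at the reactant end of the path, and then a charge of 0.12 e on C2 at the transition state. C4 has a charge of 0.40 e on C4 at the reactant end of the path, and then a charge of 0.35 e on C4 at the transition state. N8 shows a charge of -0.19 e on N8 at the reactant end of the path, and then a charge of -0.16 e on N8 at the transition state.

One question remains: how far have the two main bonds come? N8-C2 has made 44% of its change in bond order. N8-C4 has made 31% of its change in bond order. On average the two forming and breaking bonds stand at 38% of their change in bond order. The blind forecast that the transition state would be late does not hold: this is an early transition state.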